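Student: How high is the barrier for this azide adding to this alkene, and is there one number for it?

Tutor: Start with what is drawn on the reacting atoms: `COC(=O)[N:8]=[N+:4]=[N-:7].N#CC[CH:2]=[CH2:3]>>COC(=O)[N:8]1[N:4]=[N:7][C@H:2](CC#N)[CH2:3]1`. N8, at one end of the azide, carries the ester group, and N7 is the bare other end. On the alkene, C2 carries the cyanomethyl group and C3 is a methylene end. The drawn product has a ring of five atoms: N8, N4, N7, C2 and C3. To reach that ring, N8-C3 and N7-C2 must form as new bonds, and both C3-C2 and N8-N4 drop to a single bond. As drawn, from left to right, this step is a 1,3-dipolar cycloaddition of an azide to an alkene.

What could one say about the height from the structures alone? The forecaster reasoned that the ester group would pull electron density out of the azide and that this would make it a more eager dipole. It expected the terminal alkene to offer no push of its own. The transition state should also have to bend the linear azide and give up its conjugation with the ester. The forecaster expected a barrier a little below that of a simple alkyl azide. For the whole step, the forecaster reasoned that trading pi bonds for sigma bonds in a five-membered ring should pay strongly. It expected the lost conjugation between azide and ester to trim that gain somewhat.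

Now for your second question: one saddle point can be quoted as several numbers, all correct. To put a first number on it, one convention comes first: what follows is electronic energy at ωB97M-V/def2-TZVP on geometries from B3LYP-D3(BJ)/def2-SVP in the gas phase, with each barrier counted from the separated molecules, wherever nothing else is named. For this saddle point the calculation gives a barrier of 20.3 kcal/mol above the separated molecules, in electronic energy at ωB97M-V/def2-TZVP//B3LYP-D3(BJ)/def2-SVP in the gas phase. As for the climb, the blind forecast of 21.0 kcal/mol for the barrier in electronic energy above the separated molecules at ωB97M-V/def2-TZVP//B3LYP-D3(BJ)/def2-SVP in the gas phase turned out 0.7 kcal/mol too high, which counts as a hit.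

Next, keep the structures as they are and change only the method that assigns their energies. With the saddle point and the minima on both sides kept as optimised at B3LYP-D3(BJ)/def2-SVP, the barrier in electronic energy above the separated molecules in the gas phase comes to 13.0 kcal/mol at B3LYP-D3(BJ)/def2-SVP, 19.3 kcal/mol at M06-2X/6-311+G(d,p), 13.1 kcal/mol at PBE0-D3(BJ)/def2-SVP, 19.1 kcal/mol at ωB97X-D/6-311+G(d,p) and 20.3 kcal/mol at ωB97M-V/def2-TZVP. Take the three other levels one at a time. To begin with, set against B3LYP-D3(BJ)/def2-SVP, M06-2X/6-311+G(d,p)//B3LYP-D3(BJ)/def2-SVP raises the barrier, counted from the separated molecules, by 6.3 kcal/mol; both barriers are in electronic energy in the gas phase. Then, set against B3LYP-D3(BJ)/def2-SVP, PBE0-D3(BJ)/def2-SVP//B3LYP-D3(BJ)/def2-SVP moves the barrier, counted from the separated molecules, by 0.1 kcal/mol: the two values count as about the same; both barriers are in electronic energy in the gas phase. And finally, set against B3LYP-D3(BJ)/def2-SVP, ωB97X-D/6-311+G(d,p)//B3LYP-D3(BJ)/def2-SVP raises the barrier, counted from the separated molecules, by 6.1 kcal/mol; both barriers are in electronic energy in the gas phase.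

That leaves the question of where the step leads once the ring has closed. The step has a reaction energy of -31.0 kcal/mol between the separate, relaxed molecules of the two sides, in electronic energy at ωB97M-V/def2-TZVP//B3LYP-D3(BJ)/def2-SVP in the gas phase. The blind forecast of -30.0 kcal/mol for the reaction energy in electronic energy between the separate, relaxed molecules of the two sides at ωB97M-V/def2-TZVP//B3LYP-D3(BJ)/def2-SVP in the gas phase turned out 1.0 kcal/mol too high, which counts as a hit. The path shows a reaction energy of -22.5 kcal/mol between the minima at the two ends of the path, in electronic energy at ωB97M-V/def2-TZVP//B3LYP-D3(BJ)/def2-SVP in the gas phase. The calculation also gives a reaction energy of -18.9 kcal/mol between the minima at the two ends of the path, in electronic energy at B3LYP-D3(BJ)/def2-SVP in the gas phase.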